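Start with the groups on the drawn step: `c1(cc(ccc1)O)[C@@H]1CC(=NN1)c1c([c:8]c(C)c(Cl)c1C)OC[CH:6]=[CH2:9]>>Clc1c(C)c(c2OC[C@H:6]([CH2:9])[c:8]2c1C)C1=NN[C@H](c2cccc(O)c2)C1`. C8 is the ring carbon that carries the odd electron. One neighbour in the ring bears a methyl group, and the other bears the oxygen of the allyl group. That oxygen is joined to a methylene, the methylene to C6, and C6 to the terminal carbon C9 by a double bond.

Which bonds change? C6-C8 forms, and C9-C6 falls to a single bond. The drawing shows a closure of a five-membered ring by an aryl radical on an allyl group.

What should the structures promise? The forecaster reasoned that aryl radicals with the odd electron in the ring plane were among the most reactive carbon radicals. It expected a strongly exothermic step with an early transition state, since a strong carbon-carbon bond would replace a weak pi bond. The forecaster thought the tether placed the alkene close to the radical orbital. Freezing the rotations of the allyl chain should add to the free energy barrier. An early transition state should keep the forming bond long. Closure of the ring should pull the atoms somewhat closer than an intermolecular addition would.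

How long are the two bonds at the transition state? The computed saddle point shows C6-C8 of length 2.30 Å at the saddle, beside C9-C6 measuring 1.35 Å in the transition state. The forecast of 2.30 Å for C6-C8 was right to the printed digit. For the alkene bond, the two sides of the step show a C9-C6 distance of 1.32 Å at the path's reactant end and C9-C6 at 1.48 Å at the end of the path. The new ring in the product has a C6-C8 length of 1.52 Å at the path's product end.

How high is the barrier? From here on, values are gas-phase free energy (298 K, 1 atm, low modes after Grimme), counted from the minimum at the start of the path. Both geometries and energies are those of a neural network potential named OrbMol v2. The calculation gives a barrier that comes to 2.8 kcal/mol. The blind guess of 6.0 kcal/mol for the barrier turned out 3.2 kcal/mol too high. The path began from a single starting conformer.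

Where does the step finish? The two sides are separated by a -33.1 kcal/mol reaction energy from start to end of the path. The potential was fitted to ωB97M-V with def2-TZVPD.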